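Reading the groups off the drawing: `COc1ccc(C(=O)N(C[CH:6]=[CH2:1])c2c(NC(=O)c3ccc(C(C)(C)C)cc3)cc(NS(C)(=O)=O)c[c:5]2)cc1>>COc1ccc(C(=O)N2C[CH:6][CH2:1][c:5]3cc(NS(C)(=O)=O)cc(NC(=O)c4ccc(C(C)(C)C)cc4)c32)cc1`. C5 is the radical centre on the central benzene ring, and it sits next to the ring carbon that bears the amide nitrogen. That nitrogen also carries the methoxybenzoyl group and the allyl group, whose methylene end is C1 and whose inner alkene carbon is C6. The other neighbour of the nitrogen-bearing carbon holds the amide nitrogen of the tert-butylbenzoyl group, and the sulfonamide group stands meta to C5. C1-C5 forms, and C1-C6 turns into a single bond. In the product, C6 carries the radical.

In kind, the step is a closure of a six-membered ring by an aryl radical onto an allyl group.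

The forecaster reasoned that an aryl radical would be very reactive. It expected a strongly exothermic closure, since a pi bond would be traded for a strong sigma bond. It concluded that the transition state should be early, with the forming bond long. The forecaster thought the short tether would make it harder to bring C1 over the radical orbital, and it expected this to raise the barrier. It also expected a free-energy cost from freezing rotations in the tether. The forecaster inferred its barrier and its C1-C5 length from these arguments.

Now the bond lengths. The alkene carries C1-C6 at 1.32 Å at the path's reactant end. How far apart do C1 and C5 stand at the transition state? The computation finds C1-C5 measuring 2.35 Å at the transition state, with a C1-C6 length of 1.34 Å at the transition state. The forecast of 2.30 Å for C1-C5 is 0.05 Å shorter than the calculated value. The new ring closes with C1-C5 measuring 1.51 Å at the product end and C1-C6 measuring 1.49 Å at the product end of the path.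

How high is the climb? For the energies, the scale is gas-phase free energy (low modes after Grimme, 298 K, 1 atm), from the path's first minimum. Both energies and geometries rest on OrbMol v2 (a neural network potential). The closure comes with a barrier of 4.5 kcal/mol. The blind forecast of 10.5 kcal/mol for the barrier lies 6.0 kcal/mol over the calculated value. The step as a whole carries a reaction energy of -38.2 kcal/mol, from the first minimum to the last. The barrier belongs to a single starting conformer. The potential aims to copy ωB97M-V/def2-TZVPD.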